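`CC(C)[C:2]([CH-:10][N+:8]#[C:7]C)=[C:5](C)[CH3:6]>>CC(C)/[C:2](=[CH:10]/[N:8]=[CH:7]/C)[C:5](C)=[CH2:6]`

`C[C:7]#[N+:8][CH-:10][C:2](C#N)=[C:5](C)[CH3:6]>>C/[CH:7]=[N:8]/[CH:10]=[C:2](/C#N)[C:5](C)=[CH2:6]`

The pair shown is made of two reactions of a single class: each time, from left to right as drawn, a [1,6] shift of hydrogen from a methyl group, cis to the dipole on the far carbon of the vinyl group, to the nitrile carbon of a C-vinyl nitrile ylide, giving a 2-azatriene.

The two structures differ at one position: C2 bears an isopropyl group in the isopropyl member and a cyano group in the cyano member. The left-hand side of each reaction is a nitrile ylide. Its nitrile carbon C7 carries a methyl group and is bonded to N8, which bears the positive formal charge. N8 is bonded to C10, which bears the negative formal charge and one hydrogen. C10 is bonded to C2, and C2 is double-bonded to C5. C5 carries two methyl groups, and C6, the carbon of one of them, holds H6. The right-hand side of each reaction is an azatriene that carries no formal charges. It has a new bond H6-C7, and H6-C6 is lost. C6-C5 rises to a double bond, C2-C10 rises to a double bond, C7-N8 drops from a triple to a double bond, and C5-C2 drops to a single bond. On both sides the changed group sits on C2, itself an atom whose bonds change. C6 lies two bonds from C2, and C7 lies three bonds from it.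

The structures of reactants and products were optimised once, in the gas phase, and both media use them; both reaction energies are defined alike: the difference between the reactant and the product, each at its lowest located minimum, with the left-hand side subtracted; the four reaction energies are electronic energies, computed at B3LYP-D3(BJ)/def2-SVP; reaction energies are ranked with their signs, the more negative being the lower, and not ranked at 1.0 kcal/mol or less apart.

In the gas phase the isopropyl member shows a reaction energy of -23.9 kcal/mol, the cyano member one of -21.2 kcal/mol; the difference comes to 2.7 kcal/mol, and the lower value belongs to the isopropyl member.

The isopropyl member's reaction energy in a conductor-like polarizable continuum model of toluene amounts to -24.3 kcal/mol, the cyano member's to -21.0 kcal/mol; the isopropyl member's reaction energy is the lower of the two, by 3.3 kcal/mol.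

The difference, the cyano member's reaction energy less the isopropyl member's, is itself a reaction energy: that of a formal exchange, the cyano member's reaction run forwards and the isopropyl member's run backwards.

Between the gas phase and the conductor-like model of toluene the shifts in reaction energy are -0.4 kcal/mol for the isopropyl member, +0.2 kcal/mol for the cyano member: the difference goes from +2.7 kcal/mol to +3.3 kcal/mol, a change of 0.6 kcal/mol.

From 113 reactions of this class 123 pairs were formed and counted: signs aside, the median is 0.2 kcal/mol for a reaction energy's shift and 0.2 kcal/mol for a difference's change, and 0.3 kcal/mol bounds the change in eight pairs out of ten; ranking is possible in the gas phase for 88 pairs: in the conductor-like model of toluene the ranking comes out the same in 82, opposite in none, too close to call in 6; this pair was itself counted for the class.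

For one more pair from the class, the difference in the gas phase serves as the estimate in the conductor-like model of toluene, to within 0.3 kcal/mol eight times out of ten; the lower member stays the lower in 82 of 88 pairs that can be ranked; here the difference is no steadier than a single reaction energy, whose median shift is 0.2 kcal/mol against 0.2 kcal/mol; whether the continuum model is right in itself, these counts do not say.

For this pair the rule is off by 0.6 kcal/mol, a miss outside the 0.3 kcal/mol that covers eight pairs in ten; and the isopropyl member keeps the lower reaction energy from the gas phase to the conductor-like model of toluene.

How often such an estimate holds was counted on some computed cases of the class; for further cases it may hold less often.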